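In `CS[C:3](=[S:8])[O:9][CH2:1][CH2:6]c1ccco1>>CS[C:3]([SH:8])=[O:9].c1coc([CH:6]=[CH2:1])c1`, one bond has to be made, H6-S8, and two have to be broken, H6-C6 and C1-O9. The step drawn here, read from left to right, is a Chugaev elimination. The reactant, `CS[C:3](=[S:8])[O:9][CH2:1][CH2:6]c1ccco1`, is a xanthate ester with a two-carbon chain on its oxygen O9. C3 is the carbon of the ester group. It carries a double bond to the sulfur S8, a single bond to O9, and a single bond to a second sulfur, which bears a methyl group. O9 links C3 to the methylene carbon C1. C1 is bonded to C6, a second methylene carbon, and C6 carries H6, one further hydrogen and a furan ring. That ring has five atoms, four carbons and one oxygen, and it is attached to C6 through the carbon next to its oxygen. No bond of the furan ring stands among those that change, and neither does any bond of the methyl-bearing sulfur. At the saddle point the reacting atoms H6, S8, C3, O9, C1 and C6 form a ring of six atoms. The step gives two molecules. In `CS[C:3](=[O:9])[SH:8]`, O9-C3 rises to a double bond, C3-S8 drops to a single bond, and S8 bears the former H6 through the new bond. In `[CH2:1]=[CH:6]c1ccco1`, C6-C1 rises to a double bond, and the furan ring now carries a vinyl group with C1 as its methylene end. Gas phase, electronic energies, barriers from the reactant at its lowest located minimum; the geometries come from B3LYP-D3(BJ)/def2-SVP. At B3LYP-D3(BJ)/def2-SVP this step's barrier is 39.8 kcal/mol, at B3LYP-D3(BJ)/def2-TZVP 38.5 kcal/mol: a move by -1.3 kcal/mol. Among the 105 steps of its class computed alike the median move is -1.6 kcal/mol; between -2.3 kcal/mol and -1.0 kcal/mol lie eight of ten: this step lies inside that span. The barrier at B3LYP-D3(BJ)/def2-SVP with the class's median added came within 0.7 kcal/mol of the barrier at B3LYP-D3(BJ)/def2-TZVP in eight of ten or more of these steps: allow for as much on a next step of the class. For this step the sum is 38.2 kcal/mol and the barrier at B3LYP-D3(BJ)/def2-TZVP 38.5 kcal/mol: 0.3 kcal/mol apart, within the allowance; without the median added the miss is 1.3 kcal/mol; this step is itself among the 105 steps counted.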